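In `C[CH:1]([NH:9][CH2:3]N)[CH2:6]O>>C[CH-:1]/[NH+:9]=[CH:3]\N.O[CH3:6]` the bond C6-H3 forms. The bonds C1-C6 and C3-H3 both break. By its class are meant the steps of two public data sets, computed anew, that share its pattern of bonds formed, broken and changed in order between the same elements.

The single reactant, `C[CH:1]([CH2:6]O)[NH:9][CH2:3]N`, is an open chain with no ring in it, and it carries two nitrogen atoms and one oxygen atom. C1 is a methine carbon: it bears a methyl group and a hydrogen atom, and it is bonded to C6 and to N9. C6 is a methylene carbon that carries the hydroxyl group. N9 is a secondary amine nitrogen that bears one hydrogen atom and links C1 to C3. C3 is also a methylene carbon, with an amino group on it, and H3 is one of its two hydrogen atoms. C3 and C6 share no bond in the reactant; the chain between them runs through N9 and C1. H3 passes from C3 to C6, and C6 parts from C1 with its hydroxyl group. At the saddle point the reacting atoms C1, N9, C3, H3 and C6 form a ring of five atoms.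

Two molecules result. C6 now bears the former H3 in addition to its hydroxyl group and leaves as methanol, `CO`. The other product is `C[CH-:1]/[NH+:9]=[CH:3]\N`. The C3-N9 bond rises to a double bond. N9 retains its hydrogen atom and carries a formal positive charge, C1 carries a formal negative charge, and C3 bears the amino group and its remaining hydrogen atom.

On geometries from B3LYP-D3(BJ)/def2-SVP throughout: electronic energies in the gas phase, with barriers from the minimum at the reactant end of the path. From B3LYP/def2-SVP to B3LYP-D3(BJ)/def2-SVP this step's barrier goes from 81.5 kcal/mol to 81.3 kcal/mol: by -0.2 kcal/mol. The class's own record, 79 steps computed alike: a median move of -0.2 kcal/mol, eight of ten from -0.6 kcal/mol to +0.7 kcal/mol: this step lies inside that span. Between B3LYP/def2-SVP and B3LYP-D3(BJ)/def2-SVP the class's median move is small, -0.2 kcal/mol: on a next step of this class computed alike it is the allowance that counts: 0.9 kcal/mol around the barrier at B3LYP/def2-SVP with the median added, as in eight of ten or more of these steps. On this step itself 81.5 kcal/mol with the median added gives 81.3 kcal/mol, 0.0 kcal/mol from the 81.3 kcal/mol at B3LYP-D3(BJ)/def2-SVP: within that allowance; with nothing added the two barriers lie 0.2 kcal/mol apart; this step is itself among the 79 steps counted. With the geometries unchanged, a better level, ωB97M-V/def2-TZVP, gives this step a barrier of 89.5 kcal/mol.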